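On the drawing, `Cl[C:8]([CH:2]=[CH2:9])=[CH2:5].C1CC[C:1](=[S:6])CC1>>Cl[C:8]1=[CH:2][CH2:9][C:1]2(CCCCC2)[S:6][CH2:5]1`, the chlorine sits on C8, and C8 is bonded directly to the methylene end C5 and to C2, which carries one hydrogen and is bonded to the other methylene end, C9. Nothing but hydrogen sits on C9. The sulfur partner has its carbon C1 inside a six-membered ring of carbons, with S6 double-bonded to it and a plain methylene group on each side. As drawn, from left to right, this step is a hetero-Diels-Alder reaction of a diene with a thiocarbonyl compound. Reading the product off the drawing, C9-C1 forms and C5-S6 forms, which closes a new six-membered ring holding S6, with C1 shared by both rings and the chlorine still on C8. In the same step C2-C8 rises to a double bond, C9-C2 drops to a single bond, C8-C5 drops to a single bond and C1-S6 drops to a single bond.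

Two plain questions come next. How high is the barrier to this ring closure, and how far does the number differ from one level of theory to another? The saddle point and the minima on both sides were optimised at B3LYP-D3(BJ)/def2-SVP, and every other level here is a single point on those structures. Here the level is B3LYP-D3(BJ)/def2-SVP in the gas phase, energies are told in electronic energy and a barrier is measured from the separated molecules, save where something else is named.

The starting figure is a barrier of 8.1 kcal/mol at B3LYP-D3(BJ)/def2-SVP in the gas phase, in electronic energy, above the separated molecules. The first single point on those structures brings a barrier of 8.0 kcal/mol at B3LYP-D3(BJ)/6-31G(d)//B3LYP-D3(BJ)/def2-SVP in the gas phase, in electronic energy, above the separated molecules. The second comes to a barrier of 11.4 kcal/mol at B3LYP-D3(BJ)/def2-TZVP//B3LYP-D3(BJ)/def2-SVP in the gas phase, in electronic energy, above the separated molecules. Turning to another name on the list, the calculation has a barrier of 9.6 kcal/mol at PBE0-D3(BJ)/def2-TZVP//B3LYP-D3(BJ)/def2-SVP in the gas phase, in electronic energy, above the separated molecules. The last name comes with two basis sets, and the first of them yields a barrier of 12.2 kcal/mol at M06-2X/6-311+G(d,p)//B3LYP-D3(BJ)/def2-SVP in the gas phase, in electronic energy, above the separated molecules. The second yields a barrier of 13.7 kcal/mol at M06-2X/def2-TZVP//B3LYP-D3(BJ)/def2-SVP in the gas phase, in electronic energy, above the separated molecules.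

Now the other end of the path, the product against the starting materials. Here the starting figure is a -38.3 kcal/mol reaction energy at B3LYP-D3(BJ)/def2-SVP in the gas phase, in electronic energy, between the separate, relaxed molecules of the two sides. The same two single points then supply a -37.9 kcal/mol reaction energy at B3LYP-D3(BJ)/6-31G(d)//B3LYP-D3(BJ)/def2-SVP in the gas phase, in electronic energy, between the separate, relaxed molecules of the two sides and a -32.6 kcal/mol reaction energy at B3LYP-D3(BJ)/def2-TZVP//B3LYP-D3(BJ)/def2-SVP in the gas phase, in electronic energy, between the separate, relaxed molecules of the two sides. The next entry is a -43.4 kcal/mol reaction energy at PBE0-D3(BJ)/def2-TZVP//B3LYP-D3(BJ)/def2-SVP in the gas phase, in electronic energy, between the separate, relaxed molecules of the two sides. The final pair consists of a -40.0 kcal/mol reaction energy at M06-2X/6-311+G(d,p)//B3LYP-D3(BJ)/def2-SVP in the gas phase, in electronic energy, between the separate, relaxed molecules of the two sides and a -38.8 kcal/mol reaction energy at M06-2X/def2-TZVP//B3LYP-D3(BJ)/def2-SVP in the gas phase, in electronic energy, between the separate, relaxed molecules of the two sides.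

Back to the barrier, with each single point set beside the geometry's own level, in the same sequence. To begin, set against B3LYP-D3(BJ)/def2-SVP, B3LYP-D3(BJ)/6-31G(d)//B3LYP-D3(BJ)/def2-SVP moves the barrier, counted from the separated molecules, by 0.1 kcal/mol: the two values count as about the same; both barriers are in electronic energy in the gas phase. For the second single point, set against B3LYP-D3(BJ)/def2-SVP, B3LYP-D3(BJ)/def2-TZVP//B3LYP-D3(BJ)/def2-SVP raises the barrier, counted from the separated molecules, by 3.3 kcal/mol; both barriers are in electronic energy in the gas phase. For the third, set against B3LYP-D3(BJ)/def2-SVP, PBE0-D3(BJ)/def2-TZVP//B3LYP-D3(BJ)/def2-SVP raises the barrier, counted from the separated molecules, by 1.5 kcal/mol; both barriers are in electronic energy in the gas phase. For the fourth, set against B3LYP-D3(BJ)/def2-SVP, M06-2X/6-311+G(d,p)//B3LYP-D3(BJ)/def2-SVP raises the barrier, counted from the separated molecules, by 4.1 kcal/mol; both barriers are in electronic energy in the gas phase. And for the fifth, set against B3LYP-D3(BJ)/def2-SVP, M06-2X/def2-TZVP//B3LYP-D3(BJ)/def2-SVP raises the barrier, counted from the separated molecules, by 5.6 kcal/mol; both barriers are in electronic energy in the gas phase.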